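`Clc1ccccc1[N:1]=[N+:2]=[N-:8].CO/[CH:3]=[CH:5]/[N+](=O)[O-]`

Start with the one thing that differs between the two structures: the group on N1. Here is the 2-chlorophenyl member as drawn, `Clc1ccccc1[N:1]=[N+:2]=[N-:8].CO/[CH:3]=[CH:5]/[N+](=O)[O-]>>CO[C@@H:3]1[N:8]=[N:2][N:1](c2ccccc2Cl)[C@H:5]1[N+](=O)[O-]`. Its counterpart carries a 4-fluorophenyl group on N1 instead, `[N-:8]=[N+:2]=[N:1]c1ccc(F)cc1`, and it meets the same partner, `CO/[CH:3]=[CH:5]/[N+](=O)[O-]`. Where does the changed group sit relative to the reacting atoms? Directly on one of them: read the drawing and you see N1-C5 form, with N1 as an atom that takes on a new bond. At the other end, N8-C3 forms; C5-C3 and N1-N2 each drop to a single bond, and a ring of five atoms closes.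

So what do you ask? How high is the barrier in each member? What does the transition state look like at N1-C5, the bond on the atom bearing the changed group? And what about N8-C3, at the other end of the nitrogen chain?

Energies come first, and you need one convention for them: unless the sentence names something else, read every energy as electronic energy at ωB97M-V/def2-TZVP on geometries from B3LYP-D3(BJ)/def2-SVP in the gas phase and every barrier as measured from the separated molecules. Now the barrier itself, as the calculation has it: from the 4-fluorophenyl member to the 2-chlorophenyl member the barrier in electronic energy above the separated molecules at ωB97M-V/def2-TZVP//B3LYP-D3(BJ)/def2-SVP in the gas phase goes down by 1.9 kcal/mol, from 23.0 kcal/mol to 21.1 kcal/mol.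

Next, open up each transition state and measure the two new bonds, N1-C5 and then N8-C3. Each optimised structure has its own pair of lengths: N8-C3 at the transition state of the 4-fluorophenyl member, 2.02 Å, is shorter than N1-C5, 2.08 Å. Turn to the other member: N8-C3 at the transition state of the 2-chlorophenyl member, 2.00 Å, is shorter than N1-C5, 2.07 Å.

What about the charges on the reacting atoms, and those distances set member against member? For the charges, keep one convention in mind: charges are IAO charges and bond orders are Wiberg bond orders in the IAO basis, at B3LYP-D3(BJ)/def2-SVP. Put the members side by side and you find that the two members are about the same in the N1-C5 distance, the N8-C3 distance, the charge on N1, the charge on N8, the charge on C5 and the charge on C3, all at the transition state.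

Where does each saddle point stand along the path? In the calculation, the transition state of the 4-fluorophenyl member is early, while the transition state of the 2-chlorophenyl member is central.

And where does the step end, once the five-membered ring is closed? Compare the two sides: the reaction energy in electronic energy between the separate, relaxed molecules of the two sides at ωB97M-V/def2-TZVP//B3LYP-D3(BJ)/def2-SVP in the gas phase for the 4-fluorophenyl member, -26.7 kcal/mol, is higher than that for the 2-chlorophenyl member, -29.2 kcal/mol. Last, weigh the two barriers once again: the barrier in electronic energy above the separated molecules at B3LYP-D3(BJ)/def2-SVP in the gas phase for the 4-fluorophenyl member, 17.3 kcal/mol, and that for the 2-chlorophenyl member, 16.6 kcal/mol, are about the same.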